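`C[C:2](=O)[O:3]/[CH:1]=[CH:8]\[C:6](c1ccco1)=[O:5]`

The acetyl group sits on the enol oxygen O3, which is bonded to C1. C1 is double-bonded to C8, and C8 is joined to C6, a ketone carbon that bears O5 and a furan ring. The reaction as drawn is `C[C:2](=O)[O:3]/[CH:1]=[CH:8]\[C:6](c1ccco1)=[O:5]>>C[C:2](=O)[O:5]/[C:6](c1ccco1)=[CH:8]\[CH:1]=[O:3]`. As drawn, from left to right, this step is a 1,5-shift of an acyl group between the two oxygens of an enol ester of a 1,3-dicarbonyl compound. O5-C2 forms, O3-C2 breaks, C6-C8 rises to a double bond, C1-O3 rises to a double bond, O5-C6 drops to a single bond and C8-C1 drops to a single bond. C1 thereby becomes an aldehyde carbon, and C6 becomes an enol carbon that carries the furan ring.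

The forecaster reasoned that the transition state would hold a partly broken and a partly formed carbon-oxygen bond at the acyl carbon. It reasoned that this carbon would lose some conjugation with its carbonyl group. The forecaster thought that charge separation along the chain would offer little help. The furyl group on C6 was thought to be a mild donor that should make O5 somewhat more nucleophilic toward C2, and that effect should lower the barrier a little. For the step as a whole, the forecaster reasoned that an aldehyde should be less stable than a ketone. It reasoned that conjugation of the furan ring with the aldehyde should compensate for much of this. The step was expected to be close to thermoneutral and slightly uphill.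

For the numbers, unless something else is named, an energy here is an electronic energy at ωB97M-V/def2-TZVP on geometries from B3LYP-D3(BJ)/def2-SVP in the gas phase, and a barrier is counted from the reactant at its lowest located minimum. The calculation finds a barrier in electronic energy above the reactant at its lowest located minimum at ωB97M-V/def2-TZVP//B3LYP-D3(BJ)/def2-SVP in the gas phase that comes to 16.7 kcal/mol. The blind forecast of 28.0 kcal/mol for the barrier in electronic energy above the reactant at its lowest located minimum at ωB97M-V/def2-TZVP//B3LYP-D3(BJ)/def2-SVP in the gas phase was 11.3 kcal/mol too high.

With zero-point energy comes a barrier in electronic energy with zero-point energy above the reactant at its lowest located minimum at ωB97M-V/def2-TZVP//B3LYP-D3(BJ)/def2-SVP in the gas phase that comes to 16.1 kcal/mol. The enthalpy gives a barrier in enthalpy above the reactant at its lowest located minimum at ωB97M-V/def2-TZVP//B3LYP-D3(BJ)/def2-SVP in the gas phase that comes to 15.4 kcal/mol. Going from electronic energy to enthalpy at B3LYP-D3(BJ)/def2-SVP in the gas phase lowers the barrier, counted from the reactant at its lowest located minimum, by 1.2 kcal/mol. The harmonic free energy brings a barrier in free energy (harmonic, 1 atm) above the reactant at its lowest located minimum at ωB97M-V/def2-TZVP//B3LYP-D3(BJ)/def2-SVP in the gas phase that comes to 18.2 kcal/mol. Going from electronic energy to free energy (harmonic, 1 atm) at B3LYP-D3(BJ)/def2-SVP in the gas phase raises the barrier, counted from the reactant at its lowest located minimum, by 1.6 kcal/mol. The treatment of low modes after Grimme gives each vibration an entropy between that of a harmonic oscillator and that of a free rotor, the softer vibrations lying closer to the rotor, while zero-point energy and enthalpy stay harmonic. That treatment yields a barrier in free energy (low modes after Grimme, 1 atm) above the reactant at its lowest located minimum at ωB97M-V/def2-TZVP//B3LYP-D3(BJ)/def2-SVP in the gas phase that comes to 17.3 kcal/mol. The second standard state brings a barrier in free energy (harmonic, 1 M) above the reactant at its lowest located minimum at ωB97M-V/def2-TZVP//B3LYP-D3(BJ)/def2-SVP in the gas phase that comes to 18.2 kcal/mol. Beside it stands a barrier in free energy (low modes after Grimme, 1 M) above the reactant at its lowest located minimum at ωB97M-V/def2-TZVP//B3LYP-D3(BJ)/def2-SVP in the gas phase that comes to 17.3 kcal/mol.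

The count can also start elsewhere. The minimum at the reactant end of the path is a starting point of its own, and from it the climb comes out as a barrier in electronic energy above the minimum at the reactant end of the path at ωB97M-V/def2-TZVP//B3LYP-D3(BJ)/def2-SVP in the gas phase that comes to 14.9 kcal/mol.

The step leads on to the product side. The path ends with a reaction energy in electronic energy between the minima at the two ends of the path at ωB97M-V/def2-TZVP//B3LYP-D3(BJ)/def2-SVP in the gas phase that comes to 0.6 kcal/mol. The geometry level gives a reaction energy in electronic energy between the minima at the two ends of the path at B3LYP-D3(BJ)/def2-SVP in the gas phase that comes to -0.3 kcal/mol. Next comes a reaction energy in electronic energy between the separate, relaxed molecules of the two sides at ωB97M-V/def2-TZVP//B3LYP-D3(BJ)/def2-SVP in the gas phase that comes to 2.4 kcal/mol. The blind forecast of 2.0 kcal/mol for the reaction energy in electronic energy between the separate, relaxed molecules of the two sides at ωB97M-V/def2-TZVP//B3LYP-D3(BJ)/def2-SVP in the gas phase was 0.4 kcal/mol too low, which counts as a hit.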